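In `C[NH:4][C@@H:6](C)[CH2:7][O:9]O>>C[NH:4][CH2:7][C@@H:6](C)[O:9]O`, C7-N4 and C6-O9 form and C7-O9 and C6-N4 break. In this step a carbon-nitrogen bond forms, a carbon-oxygen bond forms, a carbon-nitrogen bond breaks and a carbon-oxygen bond breaks; the steps of its class, steps that start from one molecule, taken from two public data sets and computed anew, all share this pattern of bonds between the same elements. The sorting looks at the changing bonds and at which of them share an atom, at nothing beyond in the molecule; the members hold up to 10 non-hydrogen atoms. The reactant is one open-chain molecule with a secondary amine at one end and a hydroperoxide at the other. N4 carries a methyl group and one hydrogen and is bonded to C6. C6 is a stereocentre with a hydrogen and a methyl group of its own. C7 is a methylene carbon bonded to C6, and it bears O9, whose partner is the outer oxygen of the hydroperoxide, capped by a hydrogen. The drawing holds no ring and no formal charge. The changing bonds all meet at four atoms, each of which has one forming and one breaking bond. In the product, C7 is a methylene carbon bearing N4, and C6 bears O9 beside its methyl group and hydrogen: the methylamino group and the hydroperoxide group have traded carbons. At the saddle point the reacting atoms C6, N4, C7 and O9 form a ring of four atoms. Barriers from the minimum at the reactant end of the path, in electronic energy, in the gas phase, on geometries optimised at B3LYP-D3(BJ)/def2-SVP. This step's barrier is 78.0 kcal/mol at B3LYP-D3(BJ)/def2-SVP and 74.3 kcal/mol at ωB97M-V/def2-TZVP: it moves by -3.7 kcal/mol. That move has a median of +1.4 kcal/mol in its class (107 steps computed alike) and runs from -1.9 kcal/mol to +6.9 kcal/mol in eight of ten: this step lies under the lower end of that span. Here the allowance outweighs the class's median move, +1.4 kcal/mol; take the barrier at B3LYP-D3(BJ)/def2-SVP of a next step computed alike and add the median of its class; the barrier at ωB97M-V/def2-TZVP should lie within 5.5 kcal/mol of that: the sum lay that near in eight of ten or more of the steps counted. If nothing is added, this step's barrier at B3LYP-D3(BJ)/def2-SVP is 3.7 kcal/mol off the one at ωB97M-V/def2-TZVP; with the median added the sum reads 79.4 kcal/mol and misses by 5.1 kcal/mol: within the allowance; for this one step adding the median widens the miss; the allowance is the greater distance from the median to an end of the span, so a step past the end nearer the median may still lie within it. The 107 steps counted include this step.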